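Which bonds have to be made and broken in `COC(=O)[C:9]1([Se@@:5](C)=[O:4])CC[CH2:1]1>>COC(=O)[C:9]1=[CH:1]CC1.C[Se:5][OH:4]`? H1-O4 has to form, while H1-C1 and C9-Se5 have to break.

As drawn, from left to right, this step is a selenoxide syn elimination.

What does the reactant carry at its reacting atoms? It is a cyclobutane, a four-membered ring of carbon atoms. C9 is a quaternary ring carbon: it bears the methyl ester group and the selenium atom Se5, besides its two ring bonds, one of them to C1. Se5 bears a methyl group and O4, joined to it by a double bond as drawn. C1 is the neighbouring ring methylene, and H1 is one of its two hydrogens.

What is new in the products? C1-C9 rises to a double bond. The ring is now a cyclobutene, with the ester group on C9 and one hydrogen on C1. Se5-O4 drops to a single bond. The other product is a separate molecule in which Se5 bears the methyl group and a hydroxyl group.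

Electronic energies in the gas phase, barriers from the reactant at its lowest located minimum; both levels on geometries from B3LYP-D3(BJ)/def2-SVP. This step's barrier is 17.4 kcal/mol at B3LYP-D3(BJ)/def2-SVP and 27.1 kcal/mol at ωB97M-V/def2-TZVP: it moves by +9.7 kcal/mol. The class's own record, 151 steps computed alike: a median move of +7.8 kcal/mol, eight of ten from +6.2 kcal/mol to +9.4 kcal/mol: this step lies over the upper end of that span. For a next step of this class computed alike, add the class's median to its barrier at B3LYP-D3(BJ)/def2-SVP and allow 1.6 kcal/mol either way for the barrier at ωB97M-V/def2-TZVP: among the steps counted the allowance covered eight of ten or more. Before anything is added, this step's two barriers stand 9.7 kcal/mol apart; the sum with the median, 25.2 kcal/mol, is 1.9 kcal/mol off, outside the allowance. This step is not among the 151 steps counted.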